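The groups around the reacting atoms can be read off the reaction as drawn, `CCC[CH2:2][CH2:3][Se@:4](C)=[O:7]>>CCC[CH:2]=[CH2:3].C[Se:4][OH:7]`. As drawn, from left to right, this step is a selenoxide syn elimination. The reactant is a single neutral molecule built on an unbranched pentyl chain. Its selenium atom, Se4, bears three drawn groups: a methyl group, the oxygen O7 through a double bond, and the pentyl chain through its end carbon, C3. The drawing also fixes the configuration at Se4. C3 is a methylene carbon whose neighbours are Se4, C2 and two hydrogens. C2, the next carbon along the chain, is a methylene carbon as well: it bears C3, a propyl group and two hydrogens, one of which is the named H2. O7 carries no hydrogen in the reactant and has Se4 as its only neighbour. The reacting atoms are therefore linked in one sequence: H2 to C2, C2 to C3, C3 to Se4, and Se4 to O7. The propyl group on C2 and the methyl group on Se4 stand outside the list of changing bonds. Two bonds break in this step: H2-C2 and C3-Se4. One bond forms: H2-O7, which joins the hydrogen from C2 to the oxygen on selenium. Two molecules stand on the right. In `[CH2:3]=[CH:2]CCC`, the C2-C3 bond rises to a double bond; C3 is now a terminal methylene end, and C2 bears one hydrogen and the propyl group. In `C[Se:4][OH:7]`, Se4 bears the methyl group and a singly bonded O7, and O7 now bears the former H2. Geometries from B3LYP-D3(BJ)/def2-SVP; on them electronic energies in the gas phase, barriers from the reactant at its lowest located minimum. This step's barrier reads 25.3 kcal/mol at M06-2X/def2-TZVP and 25.8 kcal/mol at ωB97M-V/def2-TZVP, a move by +0.5 kcal/mol. Among the 57 steps of its class computed alike the median move is +0.8 kcal/mol; between +0.4 kcal/mol and +1.1 kcal/mol lie eight of ten: this step lies inside that span. A next step of this class computed alike: its barrier at M06-2X/def2-TZVP plus the class's median, give or take 0.4 kcal/mol, is what to expect at ωB97M-V/def2-TZVP: it held in eight of ten or more of these steps. For this step the sum is 26.1 kcal/mol and the barrier at ωB97M-V/def2-TZVP 25.8 kcal/mol: 0.3 kcal/mol apart, within the allowance; taken as it is, the barrier at M06-2X/def2-TZVP misses that at ωB97M-V/def2-TZVP by 0.5 kcal/mol; this step is itself among the 57 steps counted.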